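Four bonds are at stake in the reaction `NC(=O)[C:2]1=[CH:6][CH2:3][CH2:8]1>>NC(=O)[C:2]([CH:6]=[CH2:3])=[CH2:8]`: C3-C8, C3-C6, C2-C8 and C6-C2. C3-C8 breaks. C3-C6 rises to a double bond, C2-C8 rises to a double bond, and C6-C2 drops to a single bond. Each of these four atom pairs is already bonded on the reactant side, so no new connection between atoms appears and one connection disappears. The reactant `NC(=O)[C:2]1=[CH:6][CH2:3][CH2:8]1` is a cyclobutene: a four-membered carbon ring with one double bond in it and an amide group on one of the two double-bonded carbons. Going round the ring, C2 carries the amide group and is double-bonded to C6; C6 carries one hydrogen and is bonded to C3; C3 and C8 are methylene carbons joined to each other; and C8 is bonded to C2. The bond to be cut, C3-C8, is thus the ring bond opposite C6-C2 as drawn, and it touches neither of the two double-bonded carbons. Two electron pairs do the work. The pair of C3-C8 moves into the link between C3 and C6, which makes C3-C6 a double bond. The other pair of the C6-C2 double bond moves into the link between C2 and C8, which makes C2-C8 a double bond, and C6-C2 keeps one pair as a single bond. No atom enters or leaves, so reactant and product are isomers. The product `[CH2:3]=[CH:6][C:2](=[CH2:8])C(N)=O` is an open chain of four carbons, C8, C2, C6 and C3 in that order, with a double bond at each end and a single bond in the middle: a conjugated diene. C3 and C8 remain methylene groups, C6 still carries its hydrogen, C2 still carries the amide group, and the bonds within that group stay as drawn. How high is the barrier to this ring opening?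

No structure was relaxed in a solvent: each number there rests on single points at the gas-phase geometries and is set against the gas phase; energies are electronic, at B3LYP-D3(BJ)/def2-SVP, the barrier counted from the minimum at the reactant end of the path; 0.5 kcal/mol or less counts as about the same. For this ring opening the calculation finds a barrier of 34.5 kcal/mol in the gas phase. For acetonitrile, the conductor-like model leaves the barrier unchanged to the tenth of a kcal/mol; SMD raises it by 1.0 kcal/mol: the first counts as about the same as in the gas phase. For toluene, the conductor-like model leaves the barrier unchanged to the tenth of a kcal/mol; SMD raises it by 1.1 kcal/mol: the first counts as about the same as in the gas phase. Between the two solvents in the conductor-like model the barrier differs by 0.0 kcal/mol, which counts as about the same. The charges are IAO charges. The labelled atoms are C2, C6, C3 and C8, the carbons of the cyclobutene as drawn, and the bonds that change at them are C3-C8, C3-C6, C2-C8 and C6-C2. Signs aside, the labelled atoms bear about as much charge at the transition state as at the reactant end of the path. Take 100 steps computed alike whose labelled atoms bear about as much charge, signs aside, at the transition state: acetonitrile in the conductor-like model lowers the barrier in 55 of them, leaves it about the same in 33 and raises it in 12; this step is among the 33 with about the same barrier; in SMD acetonitrile raises this step's barrier.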